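One position changes in this series: the carbon next to the aldehyde carbon of the carbonyl partner. That carbon is a methylene, and its one free bond holds the group under test. Five groups are tried there: 4-fluorophenyl, fluoro, 4-bromophenyl, pentafluorophenyl and 3-fluorophenyl.

What do all five members have in common? The 4-fluorophenyl member serves as the drawing: `FC(F)(F)[C:8]([CH:7]=[CH2:2])=[CH2:3].Fc1ccc(C[CH:6]=[O:5])cc1>>Fc1ccc(C[C@@H:6]2[CH2:3][C:8](C(F)(F)F)=[CH:7][CH2:2][O:5]2)cc1`. The diene is `FC(F)(F)[C:8]([CH:7]=[CH2:2])=[CH2:3]`, with its double bonds at C3-C8 and C7-C2 and a trifluoromethyl group on C8. The aldehyde is `Fc1ccc(C[CH:6]=[O:5])cc1`, with its carbonyl at C6-O5. Two bonds form, C3-C6 and C2-O5, and the reacting atoms make a ring of six atoms at the transition state. As drawn, C3-C8, C7-C2 and C6-O5 each drop to a single bond, and C8-C7 rises to a double bond. Every member uses these same labels.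

Where does the difference sit? The group stands outside the new ring, one carbon away from C6. Four members carry a phenyl ring on the methylene. In the 4-fluorophenyl and 4-bromophenyl members, one halogen stands opposite the point of attachment. In the 3-fluorophenyl member, one fluorine stands a position closer to it, and the pentafluorophenyl member has fluorine at all five free ring positions. The fifth partner is `FC[CH:6]=[O:5]`, where fluorine sits directly on the methylene. No member changes the atoms that take up the new bonds.

How high is the climb in each member? The setting, unless another is named: electronic energy, ωB97M-V/def2-TZVP//B3LYP-D3(BJ)/def2-SVP, the gas phase, with a barrier measured from the separated molecules. The members are compared by their exo transition states, and the endo ones are left out. For the first pair of groups named above, the barrier in electronic energy above the separated molecules at ωB97M-V/def2-TZVP//B3LYP-D3(BJ)/def2-SVP in the gas phase for the 4-fluorophenyl member, 24.0 kcal/mol, and that for the fluoro member, 23.8 kcal/mol, are about the same. Turning to two of the halogenated rings, the barrier in electronic energy above the separated molecules at ωB97M-V/def2-TZVP//B3LYP-D3(BJ)/def2-SVP in the gas phase for the 4-bromophenyl member, 23.6 kcal/mol, is lower than that for the pentafluorophenyl member, 25.0 kcal/mol. The 3-fluorophenyl partner meets a barrier for the 3-fluorophenyl member of 24.1 kcal/mol in electronic energy above the separated molecules at ωB97M-V/def2-TZVP//B3LYP-D3(BJ)/def2-SVP in the gas phase. All five barriers lie within a range of 1.4 kcal/mol between the lowest and the highest value of the barrier in electronic energy above the separated molecules at ωB97M-V/def2-TZVP//B3LYP-D3(BJ)/def2-SVP in the gas phase in the series.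

Does the reaction energy change from member to member along with the barrier? Ring closure in the 4-fluorophenyl member carries a reaction energy for the 4-fluorophenyl member of -31.8 kcal/mol in electronic energy between the separate, relaxed molecules of the two sides at ωB97M-V/def2-TZVP//B3LYP-D3(BJ)/def2-SVP in the gas phase. Its fluoro counterpart has a reaction energy for the fluoro member of -33.0 kcal/mol in electronic energy between the separate, relaxed molecules of the two sides at ωB97M-V/def2-TZVP//B3LYP-D3(BJ)/def2-SVP in the gas phase. For the bromine-bearing ring the calculation finds a reaction energy for the 4-bromophenyl member of -32.2 kcal/mol in electronic energy between the separate, relaxed molecules of the two sides at ωB97M-V/def2-TZVP//B3LYP-D3(BJ)/def2-SVP in the gas phase. The pentafluorophenyl partner comes with a reaction energy for the pentafluorophenyl member of -31.7 kcal/mol in electronic energy between the separate, relaxed molecules of the two sides at ωB97M-V/def2-TZVP//B3LYP-D3(BJ)/def2-SVP in the gas phase. Beside these stands a reaction energy for the 3-fluorophenyl member of -31.7 kcal/mol in electronic energy between the separate, relaxed molecules of the two sides at ωB97M-V/def2-TZVP//B3LYP-D3(BJ)/def2-SVP in the gas phase.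

What do the saddle points look like? The optimised structures have C3-C6 at 2.07 Å and C2-O5 at 2.03 Å at the transition state of the 4-fluorophenyl member, and C3-C6 at 2.07 Å and C2-O5 at 2.05 Å at the transition state of the fluoro member. The three remaining structures show C3-C6 at 2.07 Å and C2-O5 at 2.04 Å at the transition state of the 4-bromophenyl member, C3-C6 at 2.07 Å and C2-O5 at 2.04 Å at the transition state of the pentafluorophenyl member and C3-C6 at 2.07 Å and C2-O5 at 2.03 Å at the transition state of the 3-fluorophenyl member.

How far have the two new bonds come on their way to the product? By bond order is meant the Wiberg bond order in the IAO basis, at B3LYP-D3(BJ)/def2-SVP. In the ring-bearing partners the numbers can be taken from one case: C3-C6 has covered 45% of the way to its product bond order at the transition state of the 4-fluorophenyl member, and C2-O5 has covered 36% of the way to its product bond order. The same two questions for the bromine-bearing ring get this answer: C3-C6 has covered 45% of the way to its product bond order at the transition state of the 4-bromophenyl member, and C2-O5 has covered 36% of the way to its product bond order. With five fluorines on the ring, C3-C6 has covered 45% of the way to its product bond order at the transition state of the pentafluorophenyl member, and C2-O5 has covered 36% of the way to its product bond order. With a fluorine at the meta position, C3-C6 has covered 45% of the way to its product bond order at the transition state of the 3-fluorophenyl member, and C2-O5 has covered 36% of the way to its product bond order. With fluorine on the methylene itself, C3-C6 has covered 44% of the way to its product bond order at the transition state of the fluoro member, and C2-O5 has covered 34% of the way to its product bond order.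

Where on the path does each saddle point stand? Among the phenyl partners, the transition state of the 4-fluorophenyl member is central, the transition state of the 4-bromophenyl member is central, and the transition state of the pentafluorophenyl member is central. The meta-substituted ring gives the next verdict: the transition state of the 3-fluorophenyl member is central. For the last group on the list, the transition state of the fluoro member is early.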